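Let us take this one slowly, with the structures on the board: `COC(=O)C[N+:1](=[CH2:3])[O-:2].CO[C:9](C)=[CH2:4]>>COC(=O)C[N:1]1[CH2:3][C@:9](C)(OC)[CH2:4][O:2]1`. We begin with what sits on the reacting atoms. In `COC(=O)C[N+:1](=[CH2:3])[O-:2]`, N1 bears a formal positive charge and O2, bonded to it, bears a formal negative charge. C3 is a bare methylene end, double-bonded to N1. The third substituent on N1 is a methylene carbon, and that carbon carries the methyl ester group. In `CO[C:9](C)=[CH2:4]`, the double bond joins C9 and C4. C9 carries a methoxy group and a methyl group, while C4 carries two hydrogens and nothing else, so it is a methylene end as well.

Now we compare the two sides of the arrow. On the right, C3 is bonded to C9 and O2 is bonded to C4, and those are the two bonds that form. C3-N1 drops to a single bond, and C9-C4 drops to a single bond. The right side shows no formal charges. N1 and O2 are still bonded to each other, and the drawn product is a ring of five atoms: N1, C3, C9, C4 and O2. The methylene carbon with the ester group stays on N1, and C9 keeps its methoxy and methyl groups, now as a ring carbon drawn with a defined configuration.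

The step drawn here, read from left to right, is a 1,3-dipolar cycloaddition of a nitrone to an alkene.

We fix our terms next. The setting, unless another is named: electronic energy, B3LYP-D3(BJ)/def2-SVP, the gas phase, with a barrier measured from the complex of the two partners. By bond order is meant the Wiberg bond order in the IAO basis.

Now we walk along the path, keeping our eyes on two pairs of atoms, C3 with C9 and O2 with C4. 24% of the way along the stretch of the path in which the bonds change, the electronic energy at B3LYP-D3(BJ)/def2-SVP in the gas phase lies 18.6 kcal/mol above the complex of the two partners; C3-C9 measures 2.40 Å (bond order 0.15), O2-C4 measures 2.31 Å (0.14).

Where on this stretch does the transition state lie? 48% of the stretch of the path in which the bonds change lies before the transition state. And how far have the forming bonds come there? The two forming bonds have made 41% of their change in bond order at the transition state, on average: by that measure (under 40% early, over 60% late) it is central; where it lies on the way, in per cent of the stretch, is another measure. How high is that saddle point? The calculation gives a 24.3 kcal/mol barrier at B3LYP-D3(BJ)/def2-SVP in the gas phase, in electronic energy, above the complex of the two partners. Beside it stands a 26.5 kcal/mol barrier at ωB97M-V/def2-TZVP//B3LYP-D3(BJ)/def2-SVP in the gas phase, in electronic energy, above the complex of the two partners. The path has a single stage.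

We read C3-C9 and O2-C4 once more. 49% of the way along the stretch of the path in which the bonds change, the electronic energy at B3LYP-D3(BJ)/def2-SVP in the gas phase lies 24.3 kcal/mol above the complex of the two partners; C3-C9 measures 2.11 Å (bond order 0.44), O2-C4 measures 2.08 Å (0.40).

From the point at 49% of that stretch the energy has 42.5 kcal/mol yet to fall to the minimum at the product end of the path. Over the step as drawn we have a reaction energy of -18.2 kcal/mol at B3LYP-D3(BJ)/def2-SVP in the gas phase, in electronic energy, between the minima at the two ends of the path.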